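`Clc1cccc([C:3]2(c3cccc(Cl)c3)[N:5]=[N:2][CH2:7][S:6]2)c1`

Which groups sit on the reacting atoms? C3 carries two meta-chlorophenyl groups, and C7 is a methylene carbon with two hydrogens. The reaction as drawn is `Clc1cccc([C:3]2(c3cccc(Cl)c3)[N:5]=[N:2][CH2:7][S:6]2)c1>>Clc1cccc([C-:3](c2cccc(Cl)c2)[S+:6]=[CH2:7])c1.[N:5]#[N:2]`.

As drawn, from left to right, this step is a loss of dinitrogen from a 2,5-dihydro-1,3,4-thiadiazole to a reactive thiocarbonyl ylide, which goes on to a thiirane in the Barton-Kellogg olefination.

What stands on the left side? A single neutral molecule, `Clc1cccc([C:3]2(c3cccc(Cl)c3)[N:5]=[N:2][CH2:7][S:6]2)c1`. Its five-membered ring runs through C3, N5, N2, C7 and S6, with a double bond between the two nitrogen atoms. C3 bears no hydrogen, and the two aryl groups stand on this one ring carbon.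

What stands on the right side? Two molecules. One is `[N:5]#[N:2]`, made up of N5 and N2 alone. The other is `[CH2:7]=[S+:6][C-:3](c1cccc(Cl)c1)c1cccc(Cl)c1`, in which the five-membered ring is gone. It is neutral as a whole, with a formal negative charge on C3 and a formal positive charge on S6.

Which bonds are gone? C7-N2 breaks, and N5-C3 breaks. Each of these two joins a carbon atom of the ring to a nitrogen atom, and the pair of nitrogen atoms lies between them in the ring.

Which bonds are new? No atoms that stand apart on the left side are joined on the right side. Two existing bonds change as drawn: C7-S6 rises to a double bond, and N2-N5 rises to a triple bond.

The two reaction energies told here are taken between the separate, relaxed molecules of the two sides, as the product side's energy less the reactant side's; a single level serves throughout, B3LYP-D3(BJ)/def2-SVP in the gas phase, for geometries and harmonic frequencies too; in this class one molecule becomes two. For this step the calculation gives a reaction energy of 2.8 kcal/mol in electronic energy and of -1.7 kcal/mol with zero-point energy: its correction is -4.5 kcal/mol.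

The correction is a change in zero-point energy, the energy that every vibration keeps even at absolute zero: where one molecule splits, some of its vibrations turn into translation and rotation of the two parts, which takes from the product side's zero-point energy. For the 8,144 computed steps of whatever class in which one molecule becomes two, the largest with 24 non-hydrogen atoms, the correction has a median of -3.8 kcal/mol, and four in five lie between -5.0 kcal/mol and -2.4 kcal/mol; without a class to go by, the estimate is the electronic reaction energy less 3.8 kcal/mol, give or take 1.4 kcal/mol.

The 31 steps counted for this class have their median correction at -4.5 kcal/mol, and four in five of the corrections lie between -5.0 kcal/mol and -4.2 kcal/mol; the step told here stands inside that range. The reaction energy with zero-point energy of a further step of this class is estimated by its electronic reaction energy less 4.5 kcal/mol, the margin being 0.5 kcal/mol, as far as that range reaches from the median; it is the correction's spread that the margin measures: how accurate the reaction energy is at this level is another matter.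

For this step the coarser estimate is -1.0 kcal/mol, the computed value -1.7 kcal/mol: 0.7 kcal/mol away, inside the coarser rule's margin of 1.4 kcal/mol. The class's rule on this step: 2.8 kcal/mol less 4.5 kcal/mol gives -1.7 kcal/mol, which is the computed value to the tenth; of the two the class's rule lands nearer. B3LYP-D3(BJ)/def2-SVP puts this step's electronic reaction energy too high: on the same geometries ωB97M-V/def2-TZVP gives 0.0 kcal/mol.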